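Which groups sit on the atoms that react, and what can be trusted from the drawing alone? The step as drawn is `C1CO[B:3]([CH2:4]/[CH:6]=[CH:5]/C2CC2)O1>>C1CO[B:3]([C@H:5](C2CC2)[CH:6]=[CH2:4])O1`. The boron atom sits in a five-membered ring with two oxygens and two carbons. Its one further bond goes to the methylene carbon C4. C4 is joined to C6, C6 is double-bonded to C5, and C5 carries a cyclopropyl ring. On the right, B3 stands on C5, next to the cyclopropyl ring and a vinyl group. The step drawn here, read from left to right, is a 1,3-borotropic shift of an allylboron compound. B3-C5 forms and B3-C4 breaks. C4-C6 rises to a double bond, and C6-C5 drops to a single bond.

What can the structures promise about the energy? The forecaster reasoned that the empty p orbital on boron would overlap the alkene during the shift. It reasoned that the two ring oxygens would donate lone pairs into that orbital and raise the barrier. The forecaster argued that an internal alkene should be more stable than a terminal one. It judged that the bond from boron to a secondary carbon should be slightly weaker than the bond to a primary carbon. The forecaster concluded that the product should lie above the reactant.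

Such reasoning needs a number to test it, and the number needs a convention: the level is ωB97M-V/def2-TZVP//B3LYP-D3(BJ)/def2-SVP in the gas phase and the energies are given in electronic energy, unless something else is named; a barrier is counted from the reactant at its lowest located minimum. The calculation finds a barrier of 41.8 kcal/mol in electronic energy above the reactant at its lowest located minimum at ωB97M-V/def2-TZVP//B3LYP-D3(BJ)/def2-SVP in the gas phase. The blind forecast of 33.0 kcal/mol for the barrier in electronic energy above the reactant at its lowest located minimum at ωB97M-V/def2-TZVP//B3LYP-D3(BJ)/def2-SVP in the gas phase was 8.8 kcal/mol too low.

From where else could the count begin? The path itself ends in a minimum on the reactant side. That zero yields a barrier of 41.8 kcal/mol in electronic energy above the minimum at the reactant end of the path at ωB97M-V/def2-TZVP//B3LYP-D3(BJ)/def2-SVP in the gas phase.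

How much depends on the method? With the saddle point and the minima on both sides kept as optimised at B3LYP-D3(BJ)/def2-SVP, the barrier in electronic energy above the reactant at its lowest located minimum in the gas phase comes to 43.2 kcal/mol at B3LYP-D3(BJ)/def2-SVP, 44.4 kcal/mol at B3LYP-D3(BJ)/6-31G(d), 39.6 kcal/mol at M06-2X/6-31G(d), 40.6 kcal/mol at ωB97X-D/def2-SVP and 41.8 kcal/mol at ωB97M-V/def2-TZVP. Each alternative can then be checked against the level of the geometry. For the first, in electronic energy in the gas phase, the change from B3LYP-D3(BJ)/def2-SVP to B3LYP-D3(BJ)/6-31G(d)//B3LYP-D3(BJ)/def2-SVP raises the barrier, counted from the reactant at its lowest located minimum, by 1.2 kcal/mol. For the second, in electronic energy in the gas phase, the change from B3LYP-D3(BJ)/def2-SVP to M06-2X/6-31G(d)//B3LYP-D3(BJ)/def2-SVP lowers the barrier, counted from the reactant at its lowest located minimum, by 3.6 kcal/mol. For the third, in electronic energy in the gas phase, the change from B3LYP-D3(BJ)/def2-SVP to ωB97X-D/def2-SVP//B3LYP-D3(BJ)/def2-SVP lowers the barrier, counted from the reactant at its lowest located minimum, by 2.6 kcal/mol.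

What about a surrounding medium? Two media are on hand, each with two models. For the first medium, going from the gas phase to a conductor-like polarizable continuum model of acetonitrile at B3LYP-D3(BJ)/def2-SVP, in electronic energy, moves the barrier, counted from the reactant at its lowest located minimum, by 0.2 kcal/mol, which counts as about the same, and going from the gas phase to the SMD (solvation model based on density) continuum model of acetonitrile at B3LYP-D3(BJ)/def2-SVP, in electronic energy, moves the barrier, counted from the reactant at its lowest located minimum, by 0.5 kcal/mol, which counts as about the same. For the second medium, going from the gas phase to a conductor-like polarizable continuum model of toluene at B3LYP-D3(BJ)/def2-SVP, in electronic energy, moves the barrier, counted from the reactant at its lowest located minimum, by 0.2 kcal/mol, which counts as about the same, and going from the gas phase to the SMD (solvation model based on density) continuum model of toluene at B3LYP-D3(BJ)/def2-SVP, in electronic energy, moves the barrier, counted from the reactant at its lowest located minimum, by 0.5 kcal/mol, which counts as about the same.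

Where does the step lead? The step has a reaction energy of 3.3 kcal/mol in electronic energy between the minima at the two ends of the path at ωB97M-V/def2-TZVP//B3LYP-D3(BJ)/def2-SVP in the gas phase. It shows a reaction energy of 4.1 kcal/mol in electronic energy between the minima at the two ends of the path at B3LYP-D3(BJ)/def2-SVP in the gas phase. It also has a reaction energy of 3.6 kcal/mol in electronic energy between the separate, relaxed molecules of the two sides at ωB97M-V/def2-TZVP//B3LYP-D3(BJ)/def2-SVP in the gas phase. The blind forecast of 4.0 kcal/mol for the reaction energy in electronic energy between the separate, relaxed molecules of the two sides at ωB97M-V/def2-TZVP//B3LYP-D3(BJ)/def2-SVP in the gas phase was 0.4 kcal/mol too high, which counts as a hit.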